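Question: trace the step `CC(=O)O[C:7]1=[CH:4][C:3](=O)[C@H:6]1C>>CC(=O)O/[C:7]([CH:4]=[C:3]=O)=[CH:6]/C` along its computed path, from the reactant end to the product end.

Answer: at the reactant end stands `CC(=O)O[C:7]1=[CH:4][C:3](=O)[C@H:6]1C`, with a ring of four carbons: C7, C4, C3 and C6. C7 carries the oxygen of the acetate group and is joined to C4 by the ring's double bond. C4 carries one hydrogen. C3 is the carbonyl carbon of the ring, and it is joined to both C4 and C6. C6 carries the methyl group and one hydrogen, and its bond to C7 completes the ring. Now the other side of the arrow, `C/[CH:6]=[C:7](\[CH:4]=[C:3]=O)OC(C)=O`. This structure has no ring left among these four carbons: they form an open chain, C6, C7, C4, C3, with the methyl group on C6 at one end and the carbonyl oxygen on C3 at the other. C3 stands between C4 and that oxygen, with a double bond to each. The acetate group is still on C7. Reading the two drawings against each other gives the bond changes. C3-C6 breaks. C3-C4 rises to a double bond. C7-C6 rises to a double bond. C4-C7 drops to a single bond. The step drawn here, read from left to right, is an electrocyclic ring opening of a cyclobutenone to a vinylketene.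

The bond to keep in view along the path is C3-C6. Throughout, by bond order is meant the Wiberg bond order in the IAO basis. The level here is B3LYP-D3(BJ)/def2-SVP in the gas phase and the kind of energy electronic energy, save where another is named; a barrier is measured from the minimum at the reactant end of the path. The path runs in one stage.

Where along the path does C3-C6 reach the midpoint of its change? C3-C6 has made half of its change by 44% of the stretch of the path in which the bonds change.

Where does the transition state lie? The transition state comes at 50% of that stretch. The bond to look at there is C3-C6, and in the calculation the point at 50% of the stretch of the path in which the bonds change has an electronic energy at B3LYP-D3(BJ)/def2-SVP in the gas phase of 26.5 kcal/mol above the minimum at the reactant end of the path, with 2.12 Å for C3-C6 (bond order 0.40).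

How high is the barrier? The computed step has a barrier above the minimum at the reactant end of the path, in electronic energy at B3LYP-D3(BJ)/def2-SVP in the gas phase that comes to 26.5 kcal/mol. Beside it stands a barrier above the minimum at the reactant end of the path, in electronic energy at ωB97M-V/def2-TZVP//B3LYP-D3(BJ)/def2-SVP in the gas phase that comes to 29.9 kcal/mol.

How far has the bond change come at the transition state? Judged by how far the bond change has come at the transition state, 58% (under 40% early, over 60% late), the transition state is central; the per cent of the stretch says where it lies on the way, which is another measure.

Then C3-C6 is the bond to look at again: the point at 96% of the stretch of the path in which the bonds change has an electronic energy at B3LYP-D3(BJ)/def2-SVP in the gas phase of 13.4 kcal/mol above the minimum at the reactant end of the path, with 2.56 Å for C3-C6 (bond order 0.10).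

The path goes on beyond the point at 96% of that stretch: the energy there is still 13.0 kcal/mol above the minimum at the product end of the path. The calculation gives a 0.4 kcal/mol reaction energy between the minima at the two ends of the path, in electronic energy at B3LYP-D3(BJ)/def2-SVP in the gas phase.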